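`O=c1o[cH:6][cH:2][cH:1][c:9]1C(F)(F)F.OC[C:4]#[CH:3]>>O=C1O[C@H:6]2[CH:2]=[CH:1][C@:9]1(C(F)(F)F)[C:4](CO)=[CH:3]2`

`C[c:9]1c(=O)o[cH:6][cH:2][cH:1]1.OC[C:4]#[CH:3]>>C[C@:9]12C(=O)O[C@H:6]([CH:2]=[CH:1]1)[CH:3]=[C:4]2CO`

One class holds both reactions shown: taken from left to right as drawn, either one is a Diels-Alder reaction of a 2-pyrone with an alkyne.

The alkyne is the same in the trifluoromethyl member and the methyl member: a terminal triple bond between C3, which carries hydrogen, and C4, which carries a hydroxymethyl group. Beside it on the left-hand side of each reaction stands a six-membered pyrone ring, in which the ring oxygen links the carbonyl carbon to C6, and C6, C2, C1 and C9 run in sequence back to that carbonyl carbon. On the right-hand side of each reaction stands one molecule, a bicyclic lactone. Its new bonds are C9-C4 and C6-C3, and no bond between two atoms is gone. C9 and C6 are the bridgehead atoms of this product, linked by three bridges: C1 and C2; C4 and C3; the carbonyl carbon and the ring oxygen. The first two of these bridges, with C9 and C6, make up a six-membered carbocycle. As drawn, C1-C2 rises to a double bond, C9-C1 drops to a single bond, as does C2-C6, and C4-C3 is a double bond on the right-hand side where the left-hand side has a triple bond. The changed group is the one on C9: a trifluoromethyl group in the trifluoromethyl member, a methyl group in the methyl member. On both sides of each reaction it sits directly on C9, an atom of the new bond C9-C4, and next to the carbonyl carbon. From C6, the atom at one end of the new bond C6-C3, it stands further off.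

A reaction energy is, for both members, the difference between the separate, relaxed molecules of the two sides, left-hand side subtracted from right-hand side; the four reaction energies are electronic energies, computed for the gas phase; lower means more negative or less positive, and a lower member is named only where the two differ by more than 1.0 kcal/mol; reactants and products keep the structures optimised at B3LYP-D3(BJ)/def2-SVP, at whichever level their energy is computed.

For the reaction energy at B3LYP-D3(BJ)/def2-SVP the calculation returns -39.8 kcal/mol for the trifluoromethyl member and -37.7 kcal/mol for the methyl member, so that the trifluoromethyl member lies 2.1 kcal/mol lower.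

Taken at ωB97M-V/def2-TZVP, the reaction energy is -40.6 kcal/mol in the trifluoromethyl member's case and -39.3 kcal/mol in the methyl member's: the trifluoromethyl member is lower in reaction energy by 1.3 kcal/mol.

On paper, the methyl member's reaction forwards and the trifluoromethyl member's backwards add up to an exchange, whose energy is the methyl member's reaction energy less the trifluoromethyl member's.

Putting ωB97M-V/def2-TZVP in place of B3LYP-D3(BJ)/def2-SVP shifts the trifluoromethyl member's reaction energy by -0.8 kcal/mol and the methyl member's by -1.6 kcal/mol; with its sign, the difference is +2.1 kcal/mol before and +1.3 kcal/mol after the change, 0.8 kcal/mol apart.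

For 533 pairs from 315 reactions of the class, the median shift of a reaction energy is 1.9 kcal/mol in size, the median change of a difference 0.4 kcal/mol; eight in ten differences change by 0.9 kcal/mol or less; ranking is possible at B3LYP-D3(BJ)/def2-SVP for 414 pairs: at ωB97M-V/def2-TZVP the ranking comes out the same in 391, opposite in none, too close to call in 23; this pair is part of that count.

If the pair is a new one of this class, the difference at B3LYP-D3(BJ)/def2-SVP is kept as the estimate at ωB97M-V/def2-TZVP, with 0.9 kcal/mol either way covering eight cases out of ten; in 391 of the 414 ranked pairs the lower member stays the same; the 0.4 kcal/mol of a difference compares with 1.9 kcal/mol for a reaction energy on its own: at least double; the 0.9 kcal/mol reflects how the differences scatter, not how accurate either level is.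

For this pair the rule is off by 0.8 kcal/mol, a miss within the 0.9 kcal/mol that covers eight pairs in ten; at B3LYP-D3(BJ)/def2-SVP as at ωB97M-V/def2-TZVP, the lower reaction energy belongs to the trifluoromethyl member.

How often such an estimate holds was counted on some computed cases of the class; for further cases it may hold less often.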